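`C[C:9]1=[CH:2][S:7][C@H:8]1c1ccco1`

The one bond to break is S7-C8, in this reaction: `C[C:9]1=[CH:2][S:7][C@H:8]1c1ccco1>>C/[C:9]([CH:2]=[S:7])=[CH:8]\c1ccco1`. As drawn, from left to right, this step is a four-electron ring opening of a 2H-thiete. No pair of atoms that stands apart in the reactant gets a new bond.

The reactant is a ring of four atoms, one sulfur and three carbons. Inside that ring, C9 is double-bonded to C2, C2 is bonded to S7, S7 is bonded to C8, and C8 is bonded to C9. C9 carries a methyl group and C2 carries one hydrogen. C8 carries one hydrogen and a furan ring, joined through the furan carbon next to the oxygen, and C8 is the stereocentre of the reactant. The product is an open-chain thioaldehyde, with S7 as a sulfur at the end of the chain. On the product side, S7-C2 rises to a double bond, C9-C8 rises to a double bond, and C2-C9 drops to a single bond. C9 now joins the methyl group, the thioaldehyde carbon C2 and the alkene carbon C8. As drawn, the methyl group and the furan ring stand on the same side of the new alkene, and the product has no stereocentre.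

The energies are electronic, in the gas phase; a reaction energy is the difference between the reactant and the product, each at its lowest located minimum; the two levels differ in how the energy is computed, not in the structures: the geometries are those of B3LYP-D3(BJ)/def2-SVP. From M06-2X/def2-TZVP to ωB97M-V/def2-TZVP this step's reaction energy goes from -9.6 kcal/mol to -7.1 kcal/mol: the reaction energy shifts by +2.5 kcal/mol. Among the 106 steps counted for this class, shifts run from +0.6 kcal/mol to +2.1 kcal/mol in eight cases of ten, with a median of +1.4 kcal/mol; this step, one of those counted, lies over that span. On a further step of the class, the class's rule gives that step's reaction energy at ωB97M-V/def2-TZVP as the one at M06-2X/def2-TZVP plus 1.4 kcal/mol; 0.8 kcal/mol is the margin (how far that span reaches from its median); what the margin covers is the shift's spread among the counted steps, not the error of either level; a margin of more than half the median (0.8 kcal/mol on 1.4 kcal/mol) leaves the sign of the shift settled in eight cases of ten and its size open between +0.6 kcal/mol and +2.1 kcal/mol: what carries over is which way, not how far. This step by the rule: -9.6 kcal/mol plus 1.4 kcal/mol comes to -8.2 kcal/mol, where ωB97M-V/def2-TZVP gives -7.1 kcal/mol, a gap of 1.1 kcal/mol, outside the margin; taken over unchanged, the value at M06-2X/def2-TZVP would lie 2.5 kcal/mol from the one at ωB97M-V/def2-TZVP.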